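The ring of atoms in which the bonds change is where I start, and the drawn reaction names it: `CC(=O)O/[CH:4]=[CH:7]\[CH:6]=[CH2:5].FC(F)C[CH:1]=[O:8]>>CC(=O)O[C@@H:4]1[CH:7]=[CH:6][CH2:5][C@H:1](CC(F)F)[O:8]1`. Six atoms make up that ring at the transition state: C4, C7, C6 and C5 from the diene chain, C1 and O8 from the aldehyde. The step drawn here, read from left to right, is a hetero-Diels-Alder reaction of a diene with a heterodienophile. Two new bonds close the ring, C5-C1 and C4-O8. C1-O8 drops to a single bond, as do C5-C6 and C7-C4, and C6-C7 rises to a double bond. The acetate group stays on C4 and the difluoroethyl group stays on C1. The transition state on this path is exo.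

Before I plan around this step, I want a number, and one saddle point carries several. How high is the barrier? Which kind of energy does that height belong to, and how far does the figure move when the method or the medium is swapped?

To fix the terms, what follows is electronic energy at ωB97M-V/def2-TZVP on geometries from B3LYP-D3(BJ)/def2-SVP in the gas phase, with each barrier counted from the separated molecules, wherever nothing else is named. On those terms the step faces a barrier that comes to 25.0 kcal/mol above the separated molecules, in electronic energy at ωB97M-V/def2-TZVP//B3LYP-D3(BJ)/def2-SVP in the gas phase. That bare figure is the starting line for the other kinds of energy. Zero-point energy is the next stop, where the step faces a barrier that comes to 27.2 kcal/mol above the separated molecules, in electronic energy with zero-point energy at ωB97M-V/def2-TZVP//B3LYP-D3(BJ)/def2-SVP in the gas phase. Enthalpy comes after it, with a barrier that comes to 26.2 kcal/mol above the separated molecules, in enthalpy at ωB97M-V/def2-TZVP//B3LYP-D3(BJ)/def2-SVP in the gas phase. Free energy then brings a barrier that comes to 40.8 kcal/mol above the separated molecules, in free energy (harmonic, 1 atm) at ωB97M-V/def2-TZVP//B3LYP-D3(BJ)/def2-SVP in the gas phase. Swapping the treatment of the low modes gives a barrier that comes to 41.7 kcal/mol above the separated molecules, in free energy (low modes after Grimme, 1 atm) at ωB97M-V/def2-TZVP//B3LYP-D3(BJ)/def2-SVP in the gas phase. The standard state of a free energy for a dissolved species is the fixed concentration at which that species is counted. Changing the standard state, I find a barrier that comes to 38.9 kcal/mol above the separated molecules, in free energy (harmonic, 1 M) at ωB97M-V/def2-TZVP//B3LYP-D3(BJ)/def2-SVP in the gas phase. With the low modes swapped as well, the step faces a barrier that comes to 39.8 kcal/mol above the separated molecules, in free energy (low modes after Grimme, 1 M) at ωB97M-V/def2-TZVP//B3LYP-D3(BJ)/def2-SVP in the gas phase.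

Now the method. Keeping the structures of the saddle point and of the minima on both sides as B3LYP-D3(BJ)/def2-SVP gave them, the barrier in electronic energy above the separated molecules in the gas phase is 19.7 kcal/mol at B3LYP-D3(BJ)/def2-SVP, 28.0 kcal/mol at B3LYP/6-31G(d), 25.2 kcal/mol at ωB97X-D/6-311+G(d,p), 23.2 kcal/mol at ωB97X-D/def2-SVP and 25.0 kcal/mol at ωB97M-V/def2-TZVP. Each of the other levels can also be set against the one that supplied the geometries. Taking them one at a time, from B3LYP-D3(BJ)/def2-SVP to B3LYP/6-31G(d)//B3LYP-D3(BJ)/def2-SVP the barrier, counted from the separated molecules, rises by 8.3 kcal/mol; both barriers are in electronic energy in the gas phase. Next, from B3LYP-D3(BJ)/def2-SVP to ωB97X-D/6-311+G(d,p)//B3LYP-D3(BJ)/def2-SVP the barrier, counted from the separated molecules, rises by 5.5 kcal/mol; both barriers are in electronic energy in the gas phase. Then, from B3LYP-D3(BJ)/def2-SVP to ωB97X-D/def2-SVP//B3LYP-D3(BJ)/def2-SVP the barrier, counted from the separated molecules, rises by 3.5 kcal/mol; both barriers are in electronic energy in the gas phase.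

A continuum solvent is the last thing to swap in. Going from the gas phase to a conductor-like polarizable continuum model of acetonitrile at B3LYP-D3(BJ)/def2-SVP, in electronic energy, raises the barrier, counted from the separated molecules, by 1.6 kcal/mol. With the other model of that solvent, going from the gas phase to the SMD (solvation model based on density) continuum model of acetonitrile at B3LYP-D3(BJ)/def2-SVP, in electronic energy, raises the barrier, counted from the separated molecules, by 1.1 kcal/mol. The second solvent comes next. Going from the gas phase to a conductor-like polarizable continuum model of toluene at B3LYP-D3(BJ)/def2-SVP, in electronic energy, moves the barrier, counted from the separated molecules, by 0.9 kcal/mol: the two values count as about the same. Its other model completes the set: going from the gas phase to the SMD (solvation model based on density) continuum model of toluene at B3LYP-D3(BJ)/def2-SVP, in electronic energy, moves the barrier, counted from the separated molecules, by 0.8 kcal/mol: the two values count as about the same.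

Where does the step lead? It ends in `CC(=O)O[C@@H]1C=CC[C@H](CC(F)F)O1`, a six-membered ring holding one oxygen. The path shows a -21.0 kcal/mol reaction energy between the minima at the two ends of the path, in electronic energy at B3LYP-D3(BJ)/def2-SVP in the gas phase. The step delivers a -25.5 kcal/mol reaction energy between the minima at the two ends of the path, in electronic energy at ωB97M-V/def2-TZVP//B3LYP-D3(BJ)/def2-SVP in the gas phase.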